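At the reactant end of the path, before any bond has started to change, there is a single molecule and no partner. That molecule is `C[SiH2:6][CH2:5]/[CH:1]=[CH:2]/Oc1ccccc1`, and the product at the other end of the path is `C[SiH2:6][C@H:2](Oc1ccccc1)[CH:1]=[CH2:5]`. As drawn, from left to right, this step is a 1,3-silyl shift of an allylsilane. Read along its chain, the reactant begins with a methyl group on the silicon atom Si6, which also carries two hydrogens. Si6 is bonded to the methylene carbon C5, C5 is bonded to the alkene carbon C1, and C1 is joined by the double bond to C2. C1 carries one hydrogen and no other group. C2 carries one hydrogen and the oxygen of a phenoxy group, so that oxygen stands directly on the alkene. Across the C1-C2 double bond, C5 and the phenoxy oxygen are drawn trans. The three carbons C5, C1 and C2 form the allyl unit, and its two ends differ: C5 bears silicon and two hydrogens, whereas C2 bears the phenoxy group and one hydrogen. In the step, silicon passes from one end of this unit to the other. One bond forms and one breaks: Si6-C2 forms and Si6-C5 breaks. In the same step, C1-C2 drops to a single bond and C5-C1 rises to a double bond. Silicon keeps its methyl group and its two hydrogens, and the phenoxy group stays on C2 with its oxygen and benzene ring untouched. In the product, C5 is the terminal methylene carbon of a vinyl group, and C1 is still a carbon with one hydrogen. C2 is now a saturated carbon with four different substituents: hydrogen, the phenoxy oxygen, Si6 and C1. It is drawn as a stereocentre with one configuration, and the reactant as drawn has no stereocentre. Silicon and oxygen, which stand four bonds apart along the chain in the reactant, now share one carbon. Reactant and product are isomers, with nothing lost and nothing gained. A bond's progress is the share made of its change in Wiberg bond order from end to end of the path; the energies, electronic, in the gas phase, at B3LYP-D3(BJ)/def2-SVP, count from the minimum at the reactant end of the path. The step has a barrier of 56.1 kcal/mol and a reaction energy of +6.3 kcal/mol. The saddle point has Si6-C2 at 2.32 Å (bond order 0.25) and Si6-C5 at 2.36 Å (bond order 0.23). 52%: so far, on the mean, the two forming and breaking bonds have come at the saddle point; over 181 steps of the class, computed alike, the median is 51%, and the middle eight tenths run from 49% to 53%: this step lies at the upper edge of that span, within a point of its end. Up to a reaction energy of +4.2 kcal/mol, their median, these steps make up the less uphill half, with saddle points at a median of 51%; the other half at 53%: in this class the bonds have come less far at the saddle points of the less uphill steps; this step is of the more uphill half. Its class beside two others computed alike, in the order of their median reaction energies; each gives that median and the median of how far the bonds have come at the saddle points: 63 steps of the kind a 1,3-dipolar cycloaddition of a nitrile imine to a nitrile: -79.2 kcal/mol, 17%; 168 steps of the kind a [3,3]-sigmatropic rearrangement of an allylic cyanate or thiocyanate to an isocyanate or isothiocyanate: -29.7 kcal/mol, 38%; this step's own class, 181 steps: +4.2 kcal/mol, 51%. In 0 of every 100 steps of this step's class the bond that stands in Si6-C2's place is further along at the saddle point than the one in Si6-C5's, in 98 the other way round; in 2 the two are level or no call can be made; in this step Si6-C5 is the further along. Within 2 points of the median of this step's class: there lie eight of ten or more of its steps, and so much a next step of the class has to allow for; less far the less uphill that next step is.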